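Bonds to make in `C/[N+:5]([CH2-:8])=[CH:6]/C#N.C/[CH:4]=[N:3]/C>>C[N:5]1[CH2:8][N:3](C)[C@H:4](C)[C@@H:6]1C#N`: C6-C4 and C8-N3, two new bonds. No bond breaks in the drawing, and C4-N3 and N5-C6 each drop to a single bond.

Left partner first, `[CH2-:8]/[N+:5](C)=[CH:6]\C#N`. N5 carries the formal plus charge and a methyl group. C8 is a methylene end with the formal minus charge. C6 is double-bonded to N5 and bears one hydrogen and the cyano group. That makes C8 and C6 the two outer atoms of a three-atom unit with N5 in the middle, and each of them has to pick up a new partner. Right partner, `C/[CH:4]=[N:3]/C`. C4 bears a hydrogen and a methyl group, N3 bears a methyl group, and a double bond joins the two. Matching the labels, C8 meets N3 and C6 meets C4.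

The product `C[C@@H:4]1[C@H:6](C#N)[N:5](C)[CH2:8][N:3]1C` is neutral and has a five-membered ring. Walking round it: N5, C8, N3, C4, C6, and back to N5. C8 is now a ring methylene between the two nitrogens, the cyano group stays on C6, the methyl group stays on C4, and N3 and N5 each keep their methyl group.

As drawn, from left to right, this step is a 1,3-dipolar cycloaddition of an azomethine ylide to an imine.

In the calculation the transition state is exo, the methyl group on C4 pointing away from N5, the dipole's middle atom. The path has a single stage.

Convention to keep straight: the setting, unless another is named: electronic energy, B3LYP-D3(BJ)/def2-SVP, the gas phase, with a barrier measured from the complex of the two partners. And for the bonds, the charges are IAO charges and the bond orders are of Wiberg's kind, in the IAO basis.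

Start with the pairs C6 and C4, then C8 and N3.

The point at 1% of the stretch of the path in which the bonds change has an electronic energy at B3LYP-D3(BJ)/def2-SVP in the gas phase of 3.7 kcal/mol above the complex of the two partners, with 2.96 Å for C6-C4 (bond order 0.05), 2.61 Å for C8-N3 (0.07).

Where does the transition state lie?

The transition state comes at 37% of the stretch of the path in which the bonds change.

How far have the bond changes come there?

Judged by how far the bond changes have come at the transition state, 31% on average (under 40% early, over 60% late), the transition state is early; the per cent of the stretch says where it lies on the way, which is another measure.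

And how high is the saddle point?

The climb comes out as a barrier of 9.5 kcal/mol at B3LYP-D3(BJ)/def2-SVP in the gas phase, in electronic energy, above the complex of the two partners. Beside it stands a barrier of 10.9 kcal/mol at ωB97M-V/def2-TZVP//B3LYP-D3(BJ)/def2-SVP in the gas phase, in electronic energy, above the complex of the two partners.

Back to the same two pairs, C6 and C4, then C8 and N3.

The point at 77% of the stretch of the path in which the bonds change has an electronic energy at B3LYP-D3(BJ)/def2-SVP in the gas phase of 13.7 kcal/mol below the complex of the two partners, with 2.12 Å for C6-C4 (bond order 0.63), 1.48 Å for C8-N3 (0.97).

The point at 77% of that stretch is not the path's end: its energy stands 23.2 kcal/mol above the minimum at the product end of the path. The calculation gives a -36.9 kcal/mol reaction energy at B3LYP-D3(BJ)/def2-SVP in the gas phase, in electronic energy, between the minima at the two ends of the path.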